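`C1CC12[CH:1]=[CH:6][CH:3]=[CH:8]2.O=C[CH:5]=[CH2:4]`

C1-C4 and C8-C5 have to form, C1-C6, C3-C8 and C4-C5 each drop to a single bond, and C6-C3 rises to a double bond. With the labels in place, the formyl reaction reads `C1CC12[CH:1]=[CH:6][CH:3]=[CH:8]2.O=C[CH:5]=[CH2:4]>>O=C[C@@H:5]1[C@@H:8]2C3(CC3)[C@@H:1]([CH:6]=[CH:3]2)[CH2:4]1`. The diene `[CH:6]1=[CH:1]C2([CH:8]=[CH:3]1)CC2` is a five-membered ring whose ends, C1 and C8, are both joined to a spiro carbon, and that carbon also belongs to a three-membered ring. The partner is `[CH2:4]=[CH:5]C=O` in the formyl member and `[CH2:4]=[CH:5][N+](=O)[O-]` in the nitro member. Each partner brings the carbon pair C4 and C5: C4 is a methylene end, and C5 bears the group.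

The one change sits on C5, where a formyl group gives way to a nitro group. C5 is itself a reacting atom, the carbon that gains the bond to C8, and C4 is its direct neighbour. What does the swap do to the barrier? How long is C8-C5 at each transition state, at the carbon that carries the change? What happens at C1-C4, on the methylene side? And where does the charge sit on the two carbons of the partner?

For the energies, unless something else is named, an energy here is an electronic energy at ωB97M-V/def2-TZVP on geometries from B3LYP-D3(BJ)/def2-SVP in the gas phase, and a barrier is counted from the separated molecules. In the calculation, going from the formyl member to the nitro member lowers the barrier in electronic energy above the separated molecules at ωB97M-V/def2-TZVP//B3LYP-D3(BJ)/def2-SVP in the gas phase by 1.8 kcal/mol, from 15.7 kcal/mol to 13.9 kcal/mol.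

Now the two transition states. The formyl one is exo and s-cis, the nitro one exo, and in each the reacting atoms form a ring of six atoms. For what comes next, the bond orders are of Wiberg's kind, in the IAO basis and the charges are IAO charges, at B3LYP-D3(BJ)/def2-SVP. The changed carbon is the place to begin, with C8-C5: C8-C5 at the transition state of the formyl member, 2.50 Å, is longer than that bond at the transition state of the nitro member, 2.38 Å. Turning to the methylene side, C1-C4 at the transition state of the nitro member, 2.06 Å, is longer than that bond at the transition state of the formyl member, 2.02 Å.

Which of the two new bonds has come further within each member? At the transition state of the formyl member, C8-C5 is less advanced than C1-C4, and C1-C4 is further along than C8-C5 at the transition state of the nitro member. As for the position on the path, the transition state is early in both members.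

Next the charges. At the carbon that bears the group, the charge on C5 at the transition state of the nitro member, -0.14 e, is more positive than that at the transition state of the formyl member, -0.21 e. At the methylene carbon, the charge on C4 at the transition state of the formyl member, -0.24 e, is more positive than that at the transition state of the nitro member, -0.27 e. At the two ends of the diene, the two members are about the same in the charge on C1 and the charge on C8, all at the transition state.

The step ends in `O=C[C@H]1C[C@@H]2C=C[C@H]1C21CC1` for the formyl member and in `O=[N+]([O-])[C@H]1C[C@@H]2C=C[C@H]1C21CC1` for the nitro member, with the three-membered ring still in place. The reaction energy in electronic energy between the separate, relaxed molecules of the two sides at ωB97M-V/def2-TZVP//B3LYP-D3(BJ)/def2-SVP in the gas phase for the formyl member, -25.8 kcal/mol, is higher than that for the nitro member, -31.2 kcal/mol.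

For the same two structures, the barrier in electronic energy above the separated molecules at B3LYP-D3(BJ)/def2-SVP in the gas phase for the nitro member, 7.4 kcal/mol, is lower than that for the formyl member, 9.0 kcal/mol.

Does the C8-C5 distance at the transition state go along with the barrier?

In this pair the lower barrier in electronic energy above the separated molecules at ωB97M-V/def2-TZVP//B3LYP-D3(BJ)/def2-SVP in the gas phase goes with the shorter C8-C5 distance at the transition state.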